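Question: for the rearrangement of `COC[C@H:8]([O:2][CH:7]=[CH2:5])[CH:9]=[CH2:4]` to `COC/[CH:8]=[CH:9]/[CH2:4][CH2:5][CH:7]=[O:2]`, what does "the barrier" mean, and which numbers can it carry?

Start from the drawn structures. O2 joins the vinyl group C7, C5 to C8, and C8 also bears the vinyl group C9, C4 and a methoxymethyl group. C4 and C5 are unsubstituted methylene ends. C5-C4 forms and O2-C8 breaks. C7-O2 rises to a double bond, as does C8-C9. C5-C7 drops to a single bond, and so does C9-C4. At the transition state the reacting atoms form a ring of six atoms, a boat.

The forecaster reasoned that trading an enol ether for a carbonyl group should release energy. It reasoned that the internal trans alkene of the product should be more stable than the terminal alkene lost, so a clearly negative reaction energy was expected. For the barrier, the forecaster reasoned that the boat should cost extra over the best geometry of the parent rearrangement. It thought that the group on C8 would give back a small part of that.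

Before any energy, the convention: energies are given in electronic energy at ωB97M-V/def2-TZVP//B3LYP-D3(BJ)/def2-SVP in the gas phase, unless something else is named, and a barrier is counted from the reactant at its lowest located minimum. The saddle point then stands at a barrier in electronic energy above the reactant at its lowest located minimum at ωB97M-V/def2-TZVP//B3LYP-D3(BJ)/def2-SVP in the gas phase that comes to 37.1 kcal/mol. On the height of that climb, the blind forecast of 34.0 kcal/mol for the barrier in electronic energy above the reactant at its lowest located minimum at ωB97M-V/def2-TZVP//B3LYP-D3(BJ)/def2-SVP in the gas phase was 3.1 kcal/mol too low. The blind forecast of -21.0 kcal/mol for the reaction energy in electronic energy between the separate, relaxed molecules of the two sides at ωB97M-V/def2-TZVP//B3LYP-D3(BJ)/def2-SVP in the gas phase was 3.9 kcal/mol too low.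

Now the kind of energy. As a first correction, going from electronic energy to electronic energy with zero-point energy at B3LYP-D3(BJ)/def2-SVP in the gas phase lowers the barrier, counted from the reactant at its lowest located minimum, by 1.7 kcal/mol. The enthalpy of activation is the difference in enthalpy between the saddle point and the reactant, that is, electronic energy plus zero-point and thermal terms. For this step, going from electronic energy to enthalpy at B3LYP-D3(BJ)/def2-SVP in the gas phase lowers the barrier, counted from the reactant at its lowest located minimum, by 2.0 kcal/mol. One kind further, going from electronic energy to free energy (harmonic, 1 atm) at B3LYP-D3(BJ)/def2-SVP in the gas phase lowers the barrier, counted from the reactant at its lowest located minimum, by 1.2 kcal/mol. With the other treatment of the soft vibrations the calculation yields a barrier in free energy (low modes after Grimme, 1 atm) above the reactant at its lowest located minimum at ωB97M-V/def2-TZVP//B3LYP-D3(BJ)/def2-SVP in the gas phase that comes to 35.9 kcal/mol. Changing the standard state leaves a barrier in free energy (low modes after Grimme, 1 M) above the reactant at its lowest located minimum at ωB97M-V/def2-TZVP//B3LYP-D3(BJ)/def2-SVP in the gas phase that comes to 35.9 kcal/mol.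

Next the level of theory, on unchanged geometries: keeping the structures of the saddle point and of the minima on both sides as B3LYP-D3(BJ)/def2-SVP gave them, the barrier in electronic energy above the reactant at its lowest located minimum in the gas phase is 30.3 kcal/mol at B3LYP-D3(BJ)/def2-SVP, 37.7 kcal/mol at M06-2X/6-311+G(d,p), 32.6 kcal/mol at PBE0-D3(BJ)/def2-TZVP, 38.0 kcal/mol at ωB97X-D/def2-SVP and 37.1 kcal/mol at ωB97M-V/def2-TZVP. Read as shifts, set against B3LYP-D3(BJ)/def2-SVP, PBE0-D3(BJ)/def2-TZVP//B3LYP-D3(BJ)/def2-SVP raises the barrier, counted from the reactant at its lowest located minimum, by 2.3 kcal/mol, both in electronic energy in the gas phase. Likewise, set against B3LYP-D3(BJ)/def2-SVP, M06-2X/6-311+G(d,p)//B3LYP-D3(BJ)/def2-SVP raises the barrier, counted from the reactant at its lowest located minimum, by 7.3 kcal/mol, both in electronic energy in the gas phase. Also, set against B3LYP-D3(BJ)/def2-SVP, ωB97X-D/def2-SVP//B3LYP-D3(BJ)/def2-SVP raises the barrier, counted from the reactant at its lowest located minimum, by 7.7 kcal/mol, both in electronic energy in the gas phase.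

The medium comes at the end. For toluene, going from the gas phase to a conductor-like polarizable continuum model of toluene at B3LYP-D3(BJ)/def2-SVP, in electronic energy, moves the barrier, counted from the reactant at its lowest located minimum, by 0.7 kcal/mol, which counts as about the same. For acetonitrile, going from the gas phase to a conductor-like polarizable continuum model of acetonitrile at B3LYP-D3(BJ)/def2-SVP, in electronic energy, lowers the barrier, counted from the reactant at its lowest located minimum, by 1.4 kcal/mol, and going from the gas phase to the SMD (solvation model based on density) continuum model of acetonitrile at B3LYP-D3(BJ)/def2-SVP, in electronic energy, lowers the barrier, counted from the reactant at its lowest located minimum, by 1.5 kcal/mol.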